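`FC(F)(F)c1ccc([S@@:4]([CH2:9][CH:2]=[CH2:7])=[O:5])cc1`

Note to self on what "the barrier" means, worked through on one molecule. Start with the structures. S4 carries three things: O5, drawn doubly bonded; a benzene ring with a trifluoromethyl group para to the sulfur; and the allyl chain, attached through its methylene carbon C9. Next to C9 sits C2, and C2 is double-bonded to the terminal carbon C7. So a chain runs O5, S4, C9, C2, C7, and its two ends are the atoms that get joined. The step as drawn: `FC(F)(F)c1ccc([S@@:4]([CH2:9][CH:2]=[CH2:7])=[O:5])cc1>>FC(F)(F)c1ccc([S:4][O:5][CH2:7][CH:2]=[CH2:9])cc1`.

Reading across the arrow, C7-O5 forms and C9-S4 breaks. C2-C9 rises to a double bond, C7-C2 drops to a single bond, and S4-O5 drops to a single bond. On the right, sulfur holds the ring and O5, and O5 holds the allyl chain through C7. At the transition state the reacting atoms S4, O5, C7, C2 and C9 form a ring of five atoms.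

The step drawn here, read from left to right, is a [2,3]-sigmatropic rearrangement of an allylic sulfoxide or selenoxide (the Mislow-Evans type).

What is open: how high is the saddle point above the reactant? How far does that number move from one kind of energy to the next? Where does the count start? And where does the step end up?

First the convention: the setting, unless another is named: electronic energy, ωB97M-V/def2-TZVP//B3LYP-D3(BJ)/def2-SVP, the gas phase, with a barrier measured from the reactant at its lowest located minimum. The saddle point comes with a 23.3 kcal/mol barrier above the reactant at its lowest located minimum, in electronic energy at ωB97M-V/def2-TZVP//B3LYP-D3(BJ)/def2-SVP in the gas phase. Zero-point energy is the next term on the list, and with it the step has a 22.8 kcal/mol barrier above the reactant at its lowest located minimum, in electronic energy with zero-point energy at ωB97M-V/def2-TZVP//B3LYP-D3(BJ)/def2-SVP in the gas phase. Enthalpy is next, with a 22.3 kcal/mol barrier above the reactant at its lowest located minimum, in enthalpy at ωB97M-V/def2-TZVP//B3LYP-D3(BJ)/def2-SVP in the gas phase. Moving on to free energy, the calculation has a 23.7 kcal/mol barrier above the reactant at its lowest located minimum, in free energy (harmonic, 1 atm) at ωB97M-V/def2-TZVP//B3LYP-D3(BJ)/def2-SVP in the gas phase. Grimme's treatment of the low modes brings a 23.4 kcal/mol barrier above the reactant at its lowest located minimum, in free energy (low modes after Grimme, 1 atm) at ωB97M-V/def2-TZVP//B3LYP-D3(BJ)/def2-SVP in the gas phase.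

The standard state is the reference to which a free energy is tied: a fixed pressure for a gas, a fixed concentration for a dissolved species. On the molar reference, the harmonic treatment has a 23.7 kcal/mol barrier above the reactant at its lowest located minimum, in free energy (harmonic, 1 M) at ωB97M-V/def2-TZVP//B3LYP-D3(BJ)/def2-SVP in the gas phase. The low-mode treatment on that reference has a 23.4 kcal/mol barrier above the reactant at its lowest located minimum, in free energy (low modes after Grimme, 1 M) at ωB97M-V/def2-TZVP//B3LYP-D3(BJ)/def2-SVP in the gas phase.

Now the starting point. This step has one molecule on each side of the arrow, and the count can begin at the reactant's lowest minimum or at the minimum where the path itself begins. Counting from that second zero, the step has a 23.3 kcal/mol barrier above the minimum at the reactant end of the path, in electronic energy at ωB97M-V/def2-TZVP//B3LYP-D3(BJ)/def2-SVP in the gas phase.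

Where does the step lead?

The step shows a reaction energy that comes to -10.6 kcal/mol between the minima at the two ends of the path, in electronic energy at B3LYP-D3(BJ)/def2-SVP in the gas phase.

The path has a reaction energy that comes to -0.6 kcal/mol between the minima at the two ends of the path, in electronic energy at ωB97M-V/def2-TZVP//B3LYP-D3(BJ)/def2-SVP in the gas phase. In solution an allylic sulfoxide is as a rule more stable than its sulfenate, so that rearrangement usually runs slightly uphill.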